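The forecaster thought at once of a flat five-membered ring that would have to fold in on itself. The starting material is `N[c:5]1[n:9][nH][c:2](N)[c:4]1N`, a ring of three carbons and two nitrogens with an amino group on each carbon. The product is `N[C:5]1=[C:4](N)[C:2]2(N)N[N:9]12`. Reading one drawing against the other, C2-N9 forms across the ring. That new link makes a three-membered ring of C2 and the two ring nitrogens, and it leaves a four-membered ring made of C2, C4, C5 and N9. In the product C2 carries four single bonds.

The forecaster reasoned that everything in this change would cost energy. It reasoned that the stabilization of the delocalized starting ring would be spent and that two small rings would have to be built in its place. It thought that C2 would have to go from a trigonal carbon to a tetrahedral one. The forecaster argued that the three amino groups should leave C2 rich in electrons, which in the forecaster's view would not help it meet the lone pair on N9. It expected the ring to pucker before the new bond could develop. From so costly a motion the forecaster concluded that the transition state should look like the product, with the new bond expected to be stretched somewhat beyond its final length. The forecaster held that the barrier would have to exceed the reaction energy, and it guessed a value in the range it thought usual for turning such a ring into a small bicycle.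

Now to the saddle point itself. The calculation gives C2-N9 measuring 1.82 Å at the transition state, against C2-N9 measuring 1.49 Å at the product end of the path. The motion at this point has a single imaginary frequency of 501i cm-1. A word on the bookkeeping of electrons: the charges are IAO charges and the bond orders are of Wiberg's kind, in the IAO basis, at B3LYP-D3(BJ)/def2-SVP. The calculation then gives a bond order of 0.47 for C2-N9 at the transition state, and C2-N9 has covered 47% of the way to its product bond order. Around the ring it finds a bond order of 0.94 for C2-C4, a bond order of 1.47 for C5-C4 and a bond order of 1.10 for C5-N9. The two atoms that join start as C2 with a charge of 0.15 e at the reactant end of the path and N9 with a charge of -0.33 e. At the saddle point the calculation finds C2 with a charge of 0.33 e at the transition state and N9 with a charge of -0.43 e. As for the course of events, along the path the bonds change in one stage.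

The cost is the remaining question, and for the energies what follows is electronic energy at ωB97M-V/def2-TZVP on geometries from B3LYP-D3(BJ)/def2-SVP in the gas phase wherever nothing else is named, with each barrier counted from the minimum at the reactant end of the path. The calculation gives a barrier of 79.7 kcal/mol in electronic energy above the minimum at the reactant end of the path at ωB97M-V/def2-TZVP//B3LYP-D3(BJ)/def2-SVP in the gas phase. For the bicyclic product it gives a reaction energy of 70.1 kcal/mol in electronic energy between the minima at the two ends of the path at ωB97M-V/def2-TZVP//B3LYP-D3(BJ)/def2-SVP in the gas phase.

That leaves the verdicts, item by item. On the length of the new bond, the blind forecast of 1.80 Å for C2-N9 at the transition state came out 0.02 Å too short, which counts as a hit. On the place of the saddle point along the path, the blind forecast that the transition state would be late does not hold: the saddle point is central. On the height of the climb, the blind forecast of 68.0 kcal/mol for the barrier in electronic energy above the minimum at the reactant end of the path at ωB97M-V/def2-TZVP//B3LYP-D3(BJ)/def2-SVP in the gas phase came out 11.7 kcal/mol too low.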